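Start with what sits on the reacting atoms of `c1cncc(/[CH:3]=[CH:8]\[CH2:5][O:2][CH:7]=[CH2:9])c1`. C3 carries the pyridine ring, and a cis double bond joins it to C8. C8 is bonded to the methylene carbon C5, C5 to the ether oxygen O2, and O2 to the vinyl group, which is C7 with its terminal methylene C9. Apart from the chain itself, these atoms carry nothing but hydrogen. The ring nitrogen stands well outside the reacting atoms. This is the layout of a Claisen rearrangement, written out as `c1cncc(/[CH:3]=[CH:8]\[CH2:5][O:2][CH:7]=[CH2:9])c1>>c1cncc([C@@H:3]([CH2:9][CH:7]=[O:2])[CH:8]=[CH2:5])c1`.

Six atoms take part: C3, C8, C5, O2, C7 and C9. C9-C3 forms and O2-C5 breaks. C7-O2 rises to a double bond in the new aldehyde, and C5-C8 rises to a double bond in the new terminal alkene. C9-C7 drops to a single bond, and C8-C3 drops to a single bond. C3 ends up as a stereocentre holding the pyridine ring, a vinyl group and the side chain with the aldehyde.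

Both paths make and break the same bonds, so the fork lies in the shape of the six-atom ring. The boat path is drawn ending in `[CH2:5]=[CH:8][C@H:3]([CH2:9][CH:7]=[O:2])c1cccnc1` and the chair path in `[CH2:5]=[CH:8][C@@H:3]([CH2:9][CH:7]=[O:2])c1cccnc1`, but these are mirror images, and each path gives both from the achiral reactant.

The forecaster reasoned that a chair should be the lower arrangement because its partial bonds would be staggered, while a boat would eclipse C8 and C7. The forecaster thought that the cis alkene would force the pyridine ring into a pseudoaxial place in the chair, while the boat could let it lie away from the ring. The forecaster reasoned that the pyridine ring would help C3 equally in both shapes. The forecaster judged that the eclipsing in the boat would be the larger penalty. The forecaster expected that the chair path would stay lower, but that the margin would be modest.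

What follows is electronic energy at ωB97M-V/def2-TZVP on geometries from B3LYP-D3(BJ)/def2-SVP in the gas phase wherever nothing else is named, with each barrier counted from the reactant at its lowest located minimum. On the order of the two barriers, the blind forecast that the chair path would have the lower barrier holds: the barrier in electronic energy above the reactant at its lowest located minimum at ωB97M-V/def2-TZVP//B3LYP-D3(BJ)/def2-SVP in the gas phase on the boat path, 41.0 kcal/mol, is higher than that on the chair path, 36.1 kcal/mol. The blind forecast of 2.0 kcal/mol for the gap by which the chair path would lie below the other, both barriers taken in electronic energy above the reactant at its lowest located minimum at ωB97M-V/def2-TZVP//B3LYP-D3(BJ)/def2-SVP in the gas phase, came out 2.9 kcal/mol too small. The chair path is favoured over the boat path, of the paths computed, and the barrier in electronic energy above the reactant at its lowest located minimum at ωB97M-V/def2-TZVP//B3LYP-D3(BJ)/def2-SVP in the gas phase of the chair path lies 4.9 kcal/mol below that of the boat path.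

Turning to the far end of each path, the reaction energy in electronic energy between the separate, relaxed molecules of the two sides at ωB97M-V/def2-TZVP//B3LYP-D3(BJ)/def2-SVP in the gas phase on the boat path, -14.9 kcal/mol, and that on the chair path, -14.5 kcal/mol, are about the same. The small gap between them can only come from the conformers computed.

Now the two transition states themselves, which have the same six atoms in the ring and differ in shape. By bond order is meant the Wiberg bond order in the IAO basis, by charge the IAO charge, at B3LYP-D3(BJ)/def2-SVP. The transition state is central in both paths. The two bonds worth watching are the new one, C9-C3, and the one being lost, O2-C5. At the boat transition state, C9-C3 is less advanced than O2-C5, and at the chair transition state, O2-C5 is further along than C9-C3. The two paths are about the same in the mean share of their change in bond order that the two forming and breaking bonds have made, the charge on C9, the charge on O2, the charge on C5 and the charge on C3, all at the transition state. Synchronicity is the next question, and here the synchronicity at the chair transition state, 0.66, is larger than that at the boat transition state, 0.59.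

The final check is the pair of barriers from the method behind the geometries, where the barrier in electronic energy above the reactant at its lowest located minimum at B3LYP-D3(BJ)/def2-SVP in the gas phase on the boat path, 34.1 kcal/mol, is higher than that on the chair path, 30.7 kcal/mol.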